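What barrier does the step `[C@@H:8]1(OC(/C=C/c2ccccc2)=O)[C@H:1]([C@H](O[C@H]2OC[C@@H](c3ccccc3)O[C@@H]21)CO)[O:7][C:3](C)=[O:4]>>[O:7]=[C:3](C)[OH:4].c1([C@@H]2CO[C@@H]3O[C@@H]([CH:1]=[C:8]([C@H]3O2)OC(=O)/C=C/c2ccccc2)CO)ccccc1` have, and how long are O4-H8 and O7-C1 at its transition state?

The forecaster pictured O4 of the acetate group pulling H8 off C8 through a cyclic transition state. It expected O7-C1 to break and a ring double bond to form between C1 and C8. The forecaster reasoned that the gas phase would offer neither a catalyst nor charge stabilisation. It reasoned that the break of O7-C1 would outpace the hydrogen transfer. It expected partial cationic character on C1 and partial anionic character on the acetate. A secondary centre at C1 should help somewhat. The forecaster thought that the oxygenated carbons flanking C1 would disfavour positive charge there and raise the barrier. The forecaster argued that the acyloxy group on C8 would make H8 slightly more acidic. It expected the developing double bond to gain some conjugation with the oxygen lone pair. The forecaster judged that bringing the acetate and H8 together would require some puckering of a ring locked by the fused dioxane. It expected that fusion to add a small cost as the ring flattened towards the alkene. The forecaster concluded that the barrier would lie slightly above that of an unfunctionalised secondary acetate. It expected O7-C1 to be well stretched at the transition state. The forecaster also expected H8 to lie between C8 and O4 and somewhat closer to O4.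

Read left to right, the step is a loss of acetic acid from an acetate.

As drawn, O7 joins C1 to the acetyl carbon C3 in the reactant, O4 is the carbonyl oxygen, and H8 stands on C8. C1 and C8 are neighbours in a ring. In the acid O4 carries the former H8 and O7 is the carbonyl oxygen, while the other product has C1-C8 drawn as a double bond.

The height of the barrier comes first.

Both geometries and energies were obtained with the neural network potential OrbMol v2. The potential approximates ωB97M-V/def2-TZVPD. The electronic energies were corrected by a small network taught on like steps at the potential's target DFT level.

The figures that come next share the setting: gas-phase free energy (298 K, 1 atm, low modes treated after Grimme), with barriers measured from the starting minimum.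

The computation yields a barrier of 46.5 kcal/mol. The blind forecast of 46.0 kcal/mol for the barrier turned out 0.5 kcal/mol too low. The barrier is that of one starting conformer.

The step as a whole comes with a -1.8 kcal/mol reaction energy between the path's two minima, where the products remain together as one complex.

Now the state of the bonds at the saddle point. Here Wiberg bond orders come from GFN2-xTB.

The two bonds that break appear as O7-C1 with a bond order of 0.35 in the transition structure and C8-H8 with a bond order of 0.44, and the bond that forms appears as O4-H8 with a bond order of 0.37. Around the acetyl carbon the same structure has C3-O4 with a bond order of 1.44 and C3-O7 with a bond order of 1.45. The ring bond stands as C1-C8 with a bond order of 1.32.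

The lengths remain. The reactant has O7-C1 at 1.44 Å at the start of the path. The optimised transition state has O7-C1 at 1.97 Å at the saddle point, and the guess of 2.15 Å for O7-C1 proved 0.18 Å too long.

For the hydrogen, the reactant has C8-H8 at 1.09 Å at the path's reactant end, and the acid has O4-H8 at 0.98 Å at the path's end. The computed transition state shows a C8-H8 length of 1.31 Å in the transition state beside O4-H8 at 1.30 Å at the saddle point: the guess of 1.25 Å for O4-H8 lay 0.05 Å too short. Not drawn is a hydrogen bond at the end, from the former H8 to a carbonyl oxygen. Thermal terms come from the uncorrected potential.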